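`N#Cc1ccc(/[CH:5]=[N+:6]2/CCC(=O)[N-:3]2)cc1.[CH2:4]=[O:8]`

We start at C5 in `N#Cc1ccc(/[CH:5]=[N+:6]2/CCC(=O)[N-:3]2)cc1`. It carries one hydrogen and a phenyl ring, and that ring has a cyano group at the position opposite the point where C5 is attached. C5 is doubly bonded to N6, which has a formal plus charge. N6 is joined to N3, which has a formal minus charge, and N3 is bonded to a carbonyl carbon. From N6 two methylene groups lead round to that carbonyl carbon. That ring holds five atoms. In the other molecule, `[CH2:4]=[O:8]`, C4 carries two hydrogens and a double bond to O8. C5, N6 and N3 form a chain of three atoms, with C5 and N3 at its ends. So each end of the chain has a group beside it: the cyano-bearing phenyl ring at C5, the carbonyl group at N3.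

We write the whole step out: `N#Cc1ccc(/[CH:5]=[N+:6]2/CCC(=O)[N-:3]2)cc1.[CH2:4]=[O:8]>>N#Cc1ccc([C@H:5]2[N:6]3CCC(=O)[N:3]3[CH2:4][O:8]2)cc1`. The step drawn here, read from left to right, is a 1,3-dipolar cycloaddition of an azomethine imine to a carbonyl group. Two bonds form, C5-O8 and N3-C4. The drawing settles which atom takes which: C5 takes O8, and N3 takes C4. C5-N6 drops to a single bond, and O8-C4 drops to a single bond as well. A new ring holds C5, N6, N3, C4 and O8, and it shares N3 and N6 with the old ring.

The drawing gives us neither a height nor a position for the transition state; those stay open as questions, and we take them up as we come to them on the path. As we walk it, energies are given in electronic energy at B3LYP-D3(BJ)/def2-SVP in the gas phase and a barrier is counted from the complex of the two partners, unless something else is named. Likewise, by bond order is meant the Wiberg bond order in the IAO basis, by charge the IAO charge.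

Now we read two pairs of atoms, C5 with O8 and N3 with C4. At 26% of the stretch of the path in which the bonds change, the electronic energy at B3LYP-D3(BJ)/def2-SVP in the gas phase is 7.5 kcal/mol above the complex of the two partners, with C5-O8 at 2.37 Å (bond order 0.08), N3-C4 at 2.18 Å (0.23).

Where on the path does the transition state lie? The transition state is reached at 55% of the stretch of the path in which the bonds change.

How far have the two forming bonds come at the transition state? Early or late is judged here by the bond orders: on average the two forming bonds have come 43% of their way at the transition state (early under 40%, late over 60%), which makes it central; the place on the way, in per cent of the stretch, is a second measure.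

How high is the barrier? The calculation finds a barrier that comes to 14.1 kcal/mol above the complex of the two partners, in electronic energy at B3LYP-D3(BJ)/def2-SVP in the gas phase. Beside it the calculation places a barrier that comes to 12.2 kcal/mol above the complex of the two partners, in electronic energy at ωB97M-V/def2-TZVP//B3LYP-D3(BJ)/def2-SVP in the gas phase.

Along the path the bonds change in one stage.

We go on along the path and look again at C5 with O8 and N3 with C4. At 97% of the stretch of the path in which the bonds change, the electronic energy at B3LYP-D3(BJ)/def2-SVP in the gas phase is 5.8 kcal/mol below the complex of the two partners, with C5-O8 at 1.49 Å (bond order 0.87), N3-C4 at 1.51 Å (0.92). At 97% of that stretch the path is not yet at its end: the energy there lies 6.9 kcal/mol above the minimum at the product end of the path. For the step as drawn, the calculation has a reaction energy that comes to -12.7 kcal/mol between the minima at the two ends of the path, in electronic energy at B3LYP-D3(BJ)/def2-SVP in the gas phase. B3LYP-D3(BJ)/def2-SVP puts this step's reaction energy too high: on the same geometries ωB97M-V/def2-TZVP gives -21.3 kcal/mol.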